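`CO[C:6]1=[N:1][C@@H:8](c2ccc(C#N)cc2)[CH2:7]1`

What happens to the ring opening of these two molecules when the group on C8 is exchanged?

Start with the single change, which is the group on C8. One molecule, `COC1=N[C@@H](c2ccc(C#N)cc2)C1`, carries a benzene ring with a cyano group there, and the other, `COC1=N[C@H](C2OCCO2)C1`, carries a dioxolane ring. Each molecule is a four-membered ring with a methoxy group on it, and that part is shared.

Now read the step off the drawing: `CO[C:6]1=[N:1][C@@H:8](c2ccc(C#N)cc2)[CH2:7]1>>CO[C:6](/[N:1]=[CH:8]/c1ccc(C#N)cc1)=[CH2:7]`. C7-C8 breaks, C7-C6 rises to a double bond, N1-C8 rises to a double bond, and C6-N1 drops to a single bond. The ring opens to a chain, and the second member does exactly the same with its own group.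

Look at where the varied group stands. It sits directly on C8, an atom that loses its bond to C7 and gains double-bond character towards N1. In the one member, the cyano group is further off, para on the benzene ring that joins C8. In the other, C8 is joined to the ring carbon that holds the two oxygens.

That leaves three questions. How high is the barrier in each member? What does the transition state look like in each? Where does each step end?

Take the barrier, and fix the convention before any number: barriers are counted from the reactant at its lowest located minimum; unless something else is named they are given in electronic energy, in the gas phase, at ωB97M-V/def2-TZVP//B3LYP-D3(BJ)/def2-SVP. Going from the 1,3-dioxolan-2-yl member to the 4-cyanophenyl member lowers the barrier in electronic energy above the reactant at its lowest located minimum at ωB97M-V/def2-TZVP//B3LYP-D3(BJ)/def2-SVP in the gas phase by 6.6 kcal/mol, from 41.4 kcal/mol to 34.8 kcal/mol.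

Now the transition states, where the bond orders are of Wiberg's kind, in the IAO basis and the charges are IAO charges, at B3LYP-D3(BJ)/def2-SVP. The transition state is central in both members. The bond to ask about is C7-C8, attached to the carbon that holds the group. How far has it come in each member, and what charges sit on its two carbons? The two members are about the same in the share of its change in bond order that C7-C8 has made, the charge on C7 and the charge on C8, all at the transition state.

Where does each step end? The reaction energy in electronic energy between the separate, relaxed molecules of the two sides at ωB97M-V/def2-TZVP//B3LYP-D3(BJ)/def2-SVP in the gas phase for the 4-cyanophenyl member, 2.0 kcal/mol, is lower than that for the 1,3-dioxolan-2-yl member, 9.1 kcal/mol.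

Finally, how far does the effect on the barrier hang on the method? The barrier in electronic energy above the reactant at its lowest located minimum at B3LYP-D3(BJ)/def2-SVP in the gas phase for the 4-cyanophenyl member, 29.3 kcal/mol, is lower than that for the 1,3-dioxolan-2-yl member, 38.1 kcal/mol.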